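`[CH2:5]=[S+:4][O-:8].C[C:9](C)=[CH:7]C(F)(F)F>>C[C:9]1(C)[CH2:5][S:4][O:8][C@@H:7]1C(F)(F)F`

`[CH2:5]=[S+:4][O-:8].C[C:9](C)=[CH:7]c1ncco1>>C[C:9]1(C)[CH2:5][S:4][O:8][C@@H:7]1c1ncco1`

Taken from left to right as drawn, the one reaction is a 1,3-dipolar cycloaddition of a sulfine (a thiocarbonyl oxide) to an alkene and so is the other.

Same in both members: the sulfine on the left-hand side, with its methylene carbon C5 double-bonded to S4 and with O8 attached to S4. S4 is drawn with the positive charge and O8 with the negative one. Its partner on the left-hand side is an alkene with the double bond between C9 and C7. C9 carries two methyl groups; C7 carries one hydrogen and the group that varies. In the trifluoromethyl member that group is a carbon with three fluorines. In the oxazol-2-yl member it is a five-membered ring holding one nitrogen and one oxygen, joined through the ring carbon between those two atoms. Each right-hand side is a single molecule with a ring of five atoms, running C9, C5, S4, O8, C7 and back to C9. For both members, C5-C9 forms and O8-C7 forms. C5-S4 drops to a single bond, and so does C9-C7. The two formal charges are gone on the right-hand side. The changed group stands on C7 on both sides, directly on an atom whose bonds change. On the right-hand side, that atom is the ring carbon bonded to O8 and C9.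

Lower means further towards the negative; at 1.0 kcal/mol or less apart, two reaction energies are too close to call; only the kind of energy changes; level and medium stay B3LYP-D3(BJ)/def2-SVP and the gas phase; either member's reaction energy is a difference between the separate, relaxed molecules of the two sides: right-hand side less left-hand side; the same structures, optimised at B3LYP-D3(BJ)/def2-SVP, are used for both kinds of energy, and the harmonic frequencies come from that level; in the free energies the temperature is 298.15 K and each molecule is an ideal gas at 1 atm; both reactions join two molecules into one; the entropy lost with the free motion of two molecules enters only the free energy, with a plus sign.

In electronic energy, -43.3 kcal/mol is computed as the reaction energy of the trifluoromethyl member, -38.1 kcal/mol as that of the oxazol-2-yl member; the difference comes to 5.2 kcal/mol, and the lower value belongs to the trifluoromethyl member.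

The reaction energies in free energy are -23.8 kcal/mol (the trifluoromethyl member) and -19.5 kcal/mol (the oxazol-2-yl member): the trifluoromethyl member is lower in reaction energy by 4.3 kcal/mol.

The difference, the oxazol-2-yl member's reaction energy less the trifluoromethyl member's, is itself a reaction energy: that of a formal exchange, the oxazol-2-yl member's reaction run forwards and the trifluoromethyl member's run backwards.

From electronic energy to free energy, +19.5 kcal/mol is the shift of the trifluoromethyl member's reaction energy and +18.6 kcal/mol that of the oxazol-2-yl member's; the difference between the two changes by 0.9 kcal/mol, from +5.2 kcal/mol to +4.3 kcal/mol.

In this class, where 480 pairs of 376 reactions are counted, a reaction energy shifts by 18.6 kcal/mol in the median, a difference by 0.5 kcal/mol (sizes only); eight in ten differences change by 1.0 kcal/mol at most; of 374 pairs with a lower member in electronic energy, that member is still the lower in free energy in 337, the other one in none, and the call is too close in 37; this pair is part of that count.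

For a pair of the class that was not counted, the difference in free energy can be put equal to the one in electronic energy, a rule that is off by 1.0 kcal/mol or less eight times out of ten; in 337 of the 374 ranked pairs the lower member stays the same; the 0.5 kcal/mol of a difference compares with 18.6 kcal/mol for a reaction energy on its own: at least double; the accuracy of the harmonic treatment is not what these counts test.

This pair's own difference changes by 0.9 kcal/mol between the two settings, within the rule's 1.0 kcal/mol; in electronic energy as in free energy, the lower reaction energy belongs to the trifluoromethyl member.

How often such an estimate holds was counted on some computed cases of the class; for further cases it may hold less often.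

The def2-SVP basis is too small for the bonds of oxidised sulfur. On the same geometries the more reliable ωB97M-V/def2-TZVP gives electronic reaction energies of -33.4 kcal/mol for the trifluoromethyl member and -31.0 kcal/mol for the oxazol-2-yl member.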